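`COC[C:9](C1CCC1)=[O+:5][BH3-:6]`

Two groups flank the reacting carbon C9 in `COC[C:9](C1CCC1)=[O+:5][BH3-:6]>>COC[C@@H:9](C1CCC1)[O:5][BH2:6]`: a methoxymethyl group, joined through its methylene carbon, and a cyclobutyl group, joined through a ring carbon that bears one hydrogen. The step drawn here, read from left to right, is a hydride shift from boron to carbon in the Lewis adduct of a borane and a carbonyl compound. The species on the left is the adduct, in which C9 is doubly bonded to O5 and has three neighbours, and O5 is bonded to B6. As drawn, O5 carries a formal positive charge and B6 a formal negative charge. B6 bears three hydrogens, and one of them is H6, the reacting hydrogen. H6 passes from B6 to C9: the B6-H6 bond breaks and the H6-C9 bond forms. The C9-O5 bond drops to a single bond. In the product, `[BH2:6][O:5][C@@H:9](COC)C1CCC1`, O5 links C9 and B6 through single bonds, B6 bears two hydrogens, and neither atom carries a formal charge. C9 has four different substituents, namely the former H6, O5, the methylene carbon and the ring carbon, and it is drawn as a stereocentre with one specified configuration. Barriers are heights above the reactant at its lowest located minimum; every structure stays as optimised in the gas phase; a solvent model changes the energy alone; all barriers rest on electronic energies from B3LYP-D3(BJ)/def2-SVP. For this step a barrier of 18.6 kcal/mol in a conductor-like polarizable continuum model of acetonitrile stands beside one of 19.1 kcal/mol in the SMD (solvation model based on density) continuum model of acetonitrile; the shift with the change of model is +0.5 kcal/mol. Looking at all 257 counted steps of this class, the median shift of the barrier is +0.6 kcal/mol; eight of ten lie between +0.3 kcal/mol and +0.8 kcal/mol; this step, itself counted, lies within that span. When a further step of the class is taken up, to get the barrier in the SMD model of acetonitrile, add 0.6 kcal/mol to the one in the conductor-like model of acetonitrile; the margin that goes with the estimate is 0.3 kcal/mol, the farthest that the span runs from its median; such a margin leaves each model's own error aside. This step's barrier by the rule is 18.6 kcal/mol plus 0.6 kcal/mol, which is 19.2 kcal/mol; the calculation in the SMD model of acetonitrile gives 19.1 kcal/mol; the two lie 0.1 kcal/mol apart, inside the margin; the barrier in the conductor-like model of acetonitrile, left as it is, lies 0.5 kcal/mol from the value computed in the SMD model of acetonitrile.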